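Question: through what transition state does the step `CC(C)C[CH2:8][C:7]Cl>>CC(C)C/[CH:8]=[CH:7]\Cl` pass, and how high does it climb before it ends?

Start with the groups on the reacting atoms. C7 is bonded to only two atoms, C8 and a chlorine atom, and it carries no hydrogen as drawn. Its neighbour C8 carries two hydrogens, H8 among them, and an isobutyl group. In the product, C7 carries chlorine and the former H8, while C8 has one hydrogen and the isobutyl group. The isobutyl group and the chlorine atom take no part in the bond changes as drawn.

The step drawn here, read from left to right, is a 1,2-shift of hydrogen in a singlet carbene.

Reading the two structures side by side, H8-C7 forms, H8-C8 breaks, and C8-C7 rises to a double bond. This leaves several questions open. How long are the two bonds to H8 at the transition state? How far has each one come there? Which way does electron density move between the two carbons? Where does the saddle point stand between the two ends?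

Begin with the distances. The path runs from an H8-C8 distance of 1.12 Å at the reactant end of the path to an H8-C7 distance of 1.09 Å at the product end of the path. The optimised saddle point shows H8-C7 at 1.35 Å and H8-C8 at 1.29 Å at the transition state. It has a single imaginary frequency of 1050i cm-1. What moves in that mode? H8-C7 makes up 57% of the stretching of the two forming and breaking bonds in the imaginary mode, and H8-C8 makes up 43% of the stretching of the two forming and breaking bonds in the imaginary mode.

Next comes the progress of the bonds. The bond orders are of Wiberg's kind, in the IAO basis and the charges are IAO charges, at B3LYP-D3(BJ)/def2-SVP. H8-C7 has made 41% of its change in bond order at the transition state, and H8-C8 has made 44% of its change in bond order. On average the two forming and breaking bonds stand at 43% of their change in bond order. Between the two carbons, the calculation has C8-C7 with a bond order of 1.44.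

What happens to the charges on those carbons? They start with C7 with a charge of -0.15 e at the reactant end of the path and C8 with a charge of -0.26 e. They then carry C7 with a charge of -0.27 e at the transition state and C8 with a charge of -0.13 e.

Where, then, does the saddle point stand? The saddle point is central, and the path has a single stage.

Last come the energies: how high is the climb, and where does the step end? The level is ωB97M-V/def2-TZVP//B3LYP-D3(BJ)/def2-SVP in the gas phase, the energies are given in free energy (low modes after Grimme, 1 atm) and a barrier is counted from the reactant at its lowest located minimum, unless something else is named. The calculation gives a barrier of 5.0 kcal/mol at ωB97M-V/def2-TZVP//B3LYP-D3(BJ)/def2-SVP in the gas phase, in free energy (low modes after Grimme, 1 atm), above the reactant at its lowest located minimum. The step ends with a reaction energy of -58.3 kcal/mol at ωB97M-V/def2-TZVP//B3LYP-D3(BJ)/def2-SVP in the gas phase, in free energy (low modes after Grimme, 1 atm), between the reactant and the product, each at its lowest located minimum.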